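Begin at the reactant end of the path, where no bond has started to change and two separate molecules are present. The reaction as drawn is `Br[C:5](=[CH2:2])[CH:6]=[O:9].CCO[CH:7]=[CH2:4]>>CCO[C@@H:7]1[O:9][CH:6]=[C:5](Br)[CH2:2][CH2:4]1`. As drawn, from left to right, this step is a hetero-Diels-Alder reaction of a heterodiene with an alkene.

The heterodiene is `[CH2:2]=[C:5](Br)[CH:6]=[O:9]`, a three-carbon aldehyde. Its chain starts at the methylene end C2, which carries two hydrogens and no other group. C2 is joined by a double bond to C5, and C5 carries the bromine. C5 is joined by a single bond to the aldehyde carbon C6, which bears one hydrogen and a double bond to the oxygen O9. The four atoms C2, C5, C6 and O9 make up the reacting stretch of this molecule, with the bromine on one of its two inner atoms.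

The alkene is `[CH2:4]=[CH:7]OCC`, ethyl vinyl ether. Its double bond joins C4 and C7. C4 is a methylene end with two hydrogens and no other group. C7 bears one hydrogen and the ethoxy group, attached through its oxygen.

Two bonds form. C2-C4 is a new bond between the two methylene ends, and O9-C7 is a new bond from the aldehyde oxygen to the carbon that bears the ethoxy group. No bond breaks outright. The other changes are in bond order. C5-C6 rises to a double bond. C2-C5 drops to a single bond, C6-O9 drops to a single bond, and C4-C7 drops to a single bond.

The product is `CCO[C@H:7]1[CH2:4][CH2:2][C:5](Br)=[CH:6][O:9]1`. Its ring runs through O9, C6, C5, C2, C4 and C7 and back to O9. The bromine stays on C5, which now carries the ring's one double bond, shared with C6. C6 keeps its hydrogen and is bonded to the ring oxygen O9. C2 and C4 are neighbouring methylene groups. C7 keeps its hydrogen and its ethoxy group and now has two oxygens on it, O9 and the ether oxygen, and it is drawn with one defined configuration. At the saddle point the reacting atoms form a ring of six atoms, and the shape of the transition state is exo.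

A bond's progress is the share made of its change in Wiberg bond order from end to end of the path; the energies, electronic, in the gas phase, at B3LYP-D3(BJ)/def2-SVP, count from the complex of the two partners. The step has a barrier of 12.8 kcal/mol and a reaction energy of -31.2 kcal/mol. The saddle point has C2-C4 at 1.99 Å (bond order 0.49) and O9-C7 at 2.50 Å (bond order 0.14). On the mean the two forming bonds have come 32% of their way at the saddle point; the 165 steps of its class computed alike show a median of 35%, eight of ten between 28% and 42%: this step lies inside that span. Up to a reaction energy of -29.0 kcal/mol, their median, these steps make up the more downhill half, with saddle points at a median of 30%; the other half at 39%: in this class the bonds have come less far at the saddle points of the more downhill steps; this step is of the more downhill half. Beside two other classes computed alike, from the most downhill on, each with its median reaction energy and the median of how far the bonds have come at its saddle points: 196 steps of the kind a retro-Diels-Alder loss of dinitrogen from the bicyclic adduct of an azine and an alkene: -35.2 kcal/mol, 39%; this step's own class, 165 steps: -29.0 kcal/mol, 35%; 408 steps of the kind a cheletropic loss of sulfur dioxide from a 3-sulfolene to a diene: +1.1 kcal/mol, 54%. Over the steps of this step's class the bond in C2-C4's place is the further along at the saddle point in 63 of every 100, the one in O9-C7's place in 0; in 37 the two are level or no call can be made; in this step C2-C4 is the further along. Within 7 points of the median of this step's class: there lie eight of ten or more of its steps, and so much a next step of the class has to allow for; less far the more downhill that next step is. At the more reliable ωB97M-V/def2-TZVP the median reaction energy for the cheletropic loss of sulfur dioxide from a 3-sulfolene to a diene would be about +14 kcal/mol in place of +1.1 kcal/mol.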